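`C1CCC([C:8]2=[CH:5][CH:1]=[CH:3][CH2:9][S:7]2)C1>>C1CCC([C:8](=[S:7])/[CH:5]=[CH:1]\[CH:3]=[CH2:9])C1`

`COC(=O)[C:8]1=[CH:5][CH:1]=[CH:3][CH2:9][S:7]1>>COC(=O)[C:8](/[CH:5]=[CH:1]\[CH:3]=[CH2:9])=[S:7]`

As drawn, from left to right, either reaction is a six-electron ring opening of a 2H-thiopyran, in which the bond from sulfur to the saturated ring carbon breaks, to an open-chain thiocarbonyl compound with a cis middle double bond.

One thing separates the two starting rings: the group on C8, a cyclopentyl ring in the cyclopentyl member and a methoxycarbonyl group, an ester, in the methoxycarbonyl member. The rest of the two molecules is identical. Each has a six-membered ring of one sulfur and five carbons, running S7, C8, C5, C1, C3, C9 and back to S7. C9 is the saturated ring carbon, a methylene, and C5-C8 and C3-C1 are the ring's two double bonds.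

In both members S7-C9 breaks, and no bond forms between atoms that were apart. The double bonds move along the chain: S7-C8 rises to a double bond, C1-C5 rises to a double bond, and C9-C3 rises to a double bond. C5-C8 drops to a single bond, and C3-C1 drops to a single bond.

The changed group stays attached to C8 throughout. That carbon is bonded to S7, one end of the breaking bond, and it becomes the thiocarbonyl carbon. The group therefore sits on an atom of the reacting chain, next to the breaking bond.

Each product is an open chain: C8 carries S7 and the group, C1-C5 is the cis double bond, and C9-C3 is the terminal double bond.

Both members' barriers are counted from the reactant at its lowest located minimum; the level and the medium stay the same throughout: B3LYP-D3(BJ)/def2-SVP, in the gas phase; no lower barrier is named where the two lie within 1.0 kcal/mol; both kinds of energy rest on the geometries computed at B3LYP-D3(BJ)/def2-SVP, and the harmonic frequencies are computed there too; to get the zero-point-corrected energy, the harmonic vibrations' zero-point energy is added to the electronic energy.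

In electronic energy the calculation gives 26.9 kcal/mol for the cyclopentyl member and 28.5 kcal/mol for the methoxycarbonyl member: the two lie 1.6 kcal/mol apart, and the cyclopentyl member has the lower barrier.

The barriers in the zero-point-corrected energy are 25.7 kcal/mol for the cyclopentyl member and 27.1 kcal/mol for the methoxycarbonyl member; between the two lies a gap of 1.4 kcal/mol, the cyclopentyl member being the lower.

The barriers move by -1.2 kcal/mol for the cyclopentyl member and by -1.4 kcal/mol for the methoxycarbonyl member between electronic energy and the zero-point-corrected energy; the gap between the two, counted as the methoxycarbonyl member's barrier less the cyclopentyl member's, changes from +1.6 kcal/mol to +1.4 kcal/mol, by 0.2 kcal/mol.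

Among 263 counted pairs that 242 reactions of the class form, a gap moves by 0.1 kcal/mol in the median where a barrier moves by 1.3 kcal/mol (sizes alone), and by 0.2 kcal/mol or less in eight pairs of ten; counted over the 160 pairs whose gap is called in electronic energy: the same order in the zero-point-corrected energy in 158, the other order in none, too close to call in 2; this pair is among those counted.

Turning to a further pair of the class, the gap in the zero-point-corrected energy is estimated as the gap in electronic energy, plus or minus 0.2 kcal/mol in eight cases of ten; a barrier by itself moves by 1.3 kcal/mol in the median, at least twice as far as a gap (0.1 kcal/mol); none of these numbers says how accurate the harmonic treatment is.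

This pair's own move of the gap, 0.2 kcal/mol, lies within the 0.2 kcal/mol of eight in ten; the pair's order holds: the cyclopentyl member has the lower barrier in electronic energy and in the zero-point-corrected energy.

How often such an estimate holds was counted on some computed cases of the class; for further cases it may hold less often.

Outside that comparison, on the same geometries, the more reliable ωB97M-V/def2-TZVP gives electronic barriers of 33.8 kcal/mol for the cyclopentyl member and 35.8 kcal/mol for the methoxycarbonyl member.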